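`Nc1ncnc2n([CH2:3]C3CC3)nc(Oc3cc(ccn3)C#N)c12.c12C([N:9](C(c1cccc2)=O)[O:1])=O`

The forecaster's opening thought went to the radical oxygen O1 of the phthalimide oxyl and to H3 on C3 of the substrate, as drawn in `Nc1ncnc2n([CH2:3]C3CC3)nc(Oc3cc(ccn3)C#N)c12.c12C([N:9](C(c1cccc2)=O)[O:1])=O>>c1(Oc2c3c(ncnc3N)n(n2)[CH:3]C2CC2)cc(C#N)ccn1.c1ccc2c(C(=O)[N:9](C2=O)[OH:1])c1`. This is a hydrogen atom transfer to the phthalimide N-oxyl radical. The forecaster saw the structures, the changing bonds, the method and the questions, and no number.

The forecaster pictured a single transfer of H3 from C3 to O1. It reasoned that the new H3-O1 bond would be rather weak. It argued that delocalisation over nitrogen and oxygen would stabilise the oxyl. The forecaster mistakenly thought the two carbonyl groups would hold the oxyl back as well, when in fact they make it a more reactive hydrogen abstractor than an ordinary nitroxide. The forecaster judged that the adjacent ring nitrogen and the cyclopropyl ring would both weaken C3-H3. It expected limited help from the nitrogen lone pair, which the fused pyrimidine and the aryloxy group should reduce.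

The forecaster argued that polar character at the saddle point should lower the barrier somewhat. It expected the cyclopropyl ring to stabilise partial positive charge at C3, and it expected the heteroaromatic substituent to offset part of that benefit. The forecaster reasoned that the flat phthalimide and the large heteroaromatic substrate should stack and bind well in the gas phase. It expected some of this attraction to be given up at the transition state, and that should raise the barrier. From these effects the forecaster inferred a single figure for the barrier.

For the lengths, the forecaster pictured H3 slightly past the centre of the transfer. It assumed a stretched C3-H3 bond and a forming H3-O1 bond that would be the shorter of the two, since oxygen-hydrogen bonds should be inherently shorter.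

For all that comes next, energies are gas-phase electronic energy, counted from the partners' complex. The origin of the energies and coordinates is a neural network potential named OrbMol v2. The potential was built to copy ωB97M-V with def2-TZVPD. Each electronic energy carries a correction from a small network trained on like steps at the potential's target DFT level.

For this transfer the computation returns a barrier that comes to 22.4 kcal/mol. The blind guess of 16.0 kcal/mol for the barrier lies 6.4 kcal/mol under the calculated value. The energy balance of the step is a 10.5 kcal/mol reaction energy from start to end of the path, with the products together as one complex. Only one starting conformer and arrangement of the partners was followed.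

Within the phthalimide fragment, the three structures carry N9-O1 measuring 1.25 Å at the start of the path, N9-O1 measuring 1.32 Å at the transition state and N9-O1 measuring 1.36 Å at the path's end.

The carbon side of the transfer shows C3-H3 of length 1.09 Å at the reactant end of the path and C3-H3 measuring 1.29 Å at the saddle. The forecast of 1.32 Å for C3-H3 is 0.03 Å longer than the calculated value. The oxygen side shows H3-O1 at 0.98 Å at the end of the path and H3-O1 measuring 1.25 Å at the saddle point. The forecast of 1.19 Å for H3-O1 is 0.06 Å shorter than the calculated value. Electronic energies include no zero-point energy, and a hydrogen moves in this step.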